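`CCC(=O)c1ccc([C:7]#[N+:9][S-:5])cc1.Cl[C:2]#[CH:1]>>CCC(=O)c1ccc(-[c:7]2[n:9][s:5][cH:1][c:2]2Cl)cc1`

`CCC(=O)c1ccc([C:7]#[N+:9][S-:5])cc1.Br[C:2]#[CH:1]>>CCC(=O)c1ccc(-[c:7]2[n:9][s:5][cH:1][c:2]2Br)cc1`

One class holds both reactions shown: taken from left to right as drawn, either one is a 1,3-dipolar cycloaddition of a nitrile sulfide to an alkyne.

Both reactions start from the same nitrile sulfide: a benzene ring with a propanoyl group at one end and, at the opposite end, a chain of carbon, nitrogen and sulfur. In that chain C7 is joined to the benzene ring, N9 carries the positive formal charge and S5 the negative one. The second molecule on the left-hand side of each reaction is an alkyne with a hydrogen on C1. On the right-hand side of each reaction stands one molecule, with a new five-membered ring. Its ring atoms, in order, are C7, N9, S5, C1 and C2. The right-hand side has two bonds that the left-hand side lacks. C7-C2 forms, between the chain carbon and the alkyne carbon that bears the halogen. S5-C1 forms, between sulfur and the alkyne carbon that bears the hydrogen. No link between two atoms is gone: C7-N9 and C2-C1, drawn as triple bonds on the left-hand side, stand as ring bonds on the right-hand side. The formal charges on N9 and S5 are gone. The one group changed from one reaction to the other is the halogen: chlorine in the chloro member, bromine in the bromo member. It sits on C2, an atom whose bonds change, on both sides: on an alkyne carbon on the left-hand side, on a ring carbon on the right-hand side.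

Structures are not part of the comparison: reactants and products are those optimised at B3LYP-D3(BJ)/def2-SVP for both levels; neither the kind of energy nor the medium changes: each number is an electronic reaction energy in the gas phase; right-hand side less left-hand side, taken between the separate, relaxed molecules of the two sides: that is either member's reaction energy; two reaction energies within 1.0 kcal/mol of each other are too close to call; otherwise the more negative one is named as the lower.

The chloro member has a reaction energy of -75.9 kcal/mol at B3LYP/def2-SVP, the bromo member one of -74.8 kcal/mol: a difference of 1.1 kcal/mol, and the chloro member lies lower.

At B3LYP-D3(BJ)/def2-SVP, -83.9 kcal/mol is computed as the reaction energy of the chloro member, -83.3 kcal/mol as that of the bromo member; the two differ by 0.6 kcal/mol: too close to call.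

Run the bromo member's reaction forwards and the chloro member's backwards, on paper: the energy of that exchange is the bromo member's reaction energy less the chloro member's.

The step from B3LYP/def2-SVP to B3LYP-D3(BJ)/def2-SVP changes the reaction energy of the chloro member by -8.0 kcal/mol and that of the bromo member by -8.5 kcal/mol; the difference between the two changes by 0.5 kcal/mol, from +1.1 kcal/mol to +0.6 kcal/mol.

For this class the count runs over 363 pairs, which draw on 281 reactions: the median sizes are 8.2 kcal/mol for the shift of a reaction energy and 0.3 kcal/mol for the change of a difference; in eight pairs out of ten the change stays at 0.9 kcal/mol or less; ranking is possible at B3LYP/def2-SVP for 216 pairs: at B3LYP-D3(BJ)/def2-SVP the ranking comes out the same in 176, opposite in none, too close to call in 40; that count includes this pair.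

Looking ahead to the next pair of this class, take the difference at B3LYP-D3(BJ)/def2-SVP to be its value at B3LYP/def2-SVP: within 0.9 kcal/mol of that value eight times out of ten; of the 216 ranked pairs the ranking survives in 176; one reaction energy alone shifts by 8.2 kcal/mol in the median, at least double the 0.3 kcal/mol of a difference; whether either level is right in itself, these counts do not say.

In this pair the difference changes by 0.5 kcal/mol, within the rule's 0.9 kcal/mol; at B3LYP/def2-SVP the lower reaction energy belongs to the chloro member; at B3LYP-D3(BJ)/def2-SVP the call is too close.

How often such an estimate holds was counted on some computed cases of the class; for further cases it may hold less often.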